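`c1ccc([N+:9](=[CH2:3])[O-:4])cc1.N#C[C:8](C#N)=[CH2:7]`

When you swap the group on N9 and leave everything else alone, which quantities of this cycloaddition change from member to member along with the barrier? Keep that question in view, and start with what you can read from the drawings.

Take the phenyl member: `c1ccc([N+:9](=[CH2:3])[O-:4])cc1.N#C[C:8](C#N)=[CH2:7]>>N#C[C:8]1(C#N)[CH2:3][N:9](c2ccccc2)[O:4][CH2:7]1`. One partner is `[CH2:3]=[N+:9]([O-:4])c1ccccc1`, with a formal plus charge on N9, a formal minus charge on O4 and a double bond from N9 to the methylene carbon C3. The other partner is `[CH2:7]=[C:8](C#N)C#N`, the same molecule in all four members: the methylene carbon C7 is doubly bonded to C8, and C8 carries two cyano groups. What has to happen to reach `N#C[C:8]1(C#N)[CH2:7][O:4][N:9](c2ccccc2)[CH2:3]1`? Two bonds form, C3-C8 and O4-C7. C3-N9 drops to a single bond, and so does C8-C7. At the transition state the reacting atoms form a ring of five atoms: N9, C3, C8, C7 and O4. All four members share this ring, and each product keeps both cyano groups on C8.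

What differs, then? Only the group on N9. It is bonded straight to a reacting atom, and it takes part in neither new bond. Beside phenyl you have tert-butyl in `[CH2:3]=[N+:9]([O-:4])C(C)(C)C`, allyl in `C=CC[N+:9](=[CH2:3])[O-:4]` and ethyl in `[CH2:3]=[N+:9]([O-:4])CC`. How can you sort them from the drawings alone? Look at the atom bonded to N9. In the ethyl and allyl members it is a methylene carbon: ethyl continues with a methyl group, allyl with a carbon-carbon double bond that reaches the product unchanged. In the tert-butyl member it is a carbon bearing three methyl groups and no hydrogen. In the phenyl member it is a carbon of a ring of six carbons. That gives you three kinds of attachment among four members.

Now for energies, and one convention comes with them: unless something else is named, an energy here is an electronic energy at ωB97M-V/def2-TZVP on geometries from B3LYP-D3(BJ)/def2-SVP in the gas phase, and a barrier is counted from the separated molecules. How do phenyl and tert-butyl compare? The barrier in electronic energy above the separated molecules at ωB97M-V/def2-TZVP//B3LYP-D3(BJ)/def2-SVP in the gas phase for the phenyl member, -2.0 kcal/mol, and that for the tert-butyl member, -2.7 kcal/mol, are about the same. Mind the minus sign: in this count the saddle point lies beneath the separated molecules. And the two members with a methylene carbon on N9? The barrier in electronic energy above the separated molecules at ωB97M-V/def2-TZVP//B3LYP-D3(BJ)/def2-SVP in the gas phase for the allyl member, -3.1 kcal/mol, is lower than that for the ethyl member, -1.8 kcal/mol. Over all four, the calculation gives you a range of 1.3 kcal/mol between the lowest and the highest value of the barrier in electronic energy above the separated molecules at ωB97M-V/def2-TZVP//B3LYP-D3(BJ)/def2-SVP in the gas phase in the series.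

So what else changes from member to member? Take one quantity at a time, and begin with the reaction energy, the gap between the two sides of the equation. For the member with the ring of six carbons on N9, you find a reaction energy for the phenyl member of -34.5 kcal/mol in electronic energy between the separate, relaxed molecules of the two sides at ωB97M-V/def2-TZVP//B3LYP-D3(BJ)/def2-SVP in the gas phase. Turn to the carbon with three methyl groups, and you meet a reaction energy for the tert-butyl member of -31.4 kcal/mol in electronic energy between the separate, relaxed molecules of the two sides at ωB97M-V/def2-TZVP//B3LYP-D3(BJ)/def2-SVP in the gas phase. The allyl group brings a reaction energy for the allyl member of -32.7 kcal/mol in electronic energy between the separate, relaxed molecules of the two sides at ωB97M-V/def2-TZVP//B3LYP-D3(BJ)/def2-SVP in the gas phase. With the ethyl group on N9, the computed value is a reaction energy for the ethyl member of -31.8 kcal/mol in electronic energy between the separate, relaxed molecules of the two sides at ωB97M-V/def2-TZVP//B3LYP-D3(BJ)/def2-SVP in the gas phase.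

Next, look at the transition state itself. To talk about progress you need a yardstick, and here the bond orders are of Wiberg's kind, in the IAO basis, at B3LYP-D3(BJ)/def2-SVP. How far have the two new bonds come, on average, in each member? On average the two forming bonds stand at 38% of their change in bond order at the transition state of the phenyl member, and the transition state of the phenyl member is early. Moving to tert-butyl, on average the two forming bonds stand at 44% of their change in bond order at the transition state of the tert-butyl member, and the transition state of the tert-butyl member is central. Now allyl: on average the two forming bonds stand at 41% of their change in bond order at the transition state of the allyl member, and the transition state of the allyl member is central. Ethyl comes next: on average the two forming bonds stand at 41% of their change in bond order at the transition state of the ethyl member, and the transition state of the ethyl member is central.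

An average can hide a difference between the two bonds, so split it. Which of the two, C3-C8 or O4-C7, has come further? Begin with phenyl: at the transition state of the phenyl member, C3-C8 is less advanced than O4-C7. Then take the tert-butyl and allyl members: at the transition state of the tert-butyl member, O4-C7 is further along than C3-C8, and at the transition state of the allyl member, O4-C7 is further along than C3-C8. For the ethyl group, at the transition state of the ethyl member, O4-C7 is further along than C3-C8.

What do the distances look like? Remember that these are the two bonds of the ring of five. The optimised structure of the phenyl member has lengths of 2.45 Å for C3-C8 and 1.79 Å for O4-C7 at the transition state of the phenyl member. For tert-butyl, the saddle point has lengths of 2.42 Å for C3-C8 and 1.67 Å for O4-C7 at the transition state of the tert-butyl member. The allyl member shows lengths of 2.46 Å for C3-C8 and 1.71 Å for O4-C7 at the transition state of the allyl member, and the ethyl member has lengths of 2.45 Å for C3-C8 and 1.70 Å for O4-C7 at the transition state of the ethyl member.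

One quantity remains: how evenly do the two bonds change? The phenyl member comes with a synchronicity of 0.60 at the transition state of the phenyl member, and the tert-butyl member with a synchronicity of 0.54 at the transition state of the tert-butyl member. The pair with a methylene carbon on N9 shows a synchronicity of 0.55 at the transition state of the allyl member and a synchronicity of 0.55 at the transition state of the ethyl member.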